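`[H]/N=[CH:7]\[N+:5]([O-:2])=[CH2:3]`

I start with the bonds. C3-C7 forms. C7-N5 breaks. So the imine carbon C7 leaves the nitrogen N5 and lands on the methylene carbon C3 next door.

I write it down to keep the labels straight: `[H]/N=[CH:7]\[N+:5]([O-:2])=[CH2:3]>>[H]/N=[CH:7]\[CH2:3][N:5]=[O:2]`. In the starting structure `[H]/N=[CH:7]\[N+:5]([O-:2])=[CH2:3]` N5 carries a formal positive charge, O2 a formal negative one, and C3 is doubly bonded to N5. In `[H]/N=[CH:7]\[CH2:3][N:5]=[O:2]` both formal charges are gone. C3-N5 drops to a single bond. N5-O2 rises to a double bond. The imine group with its N-H bond travels along unchanged.

Now the shape of the saddle point. C7 is passed from N5 to C3, and these two are neighbours. At the transition state C3, N5 and C7 form a ring of three reacting atoms. O2 stands outside that ring, and with it the changing bond N5-O2.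

The saddle point and the minima on both sides were optimised at B3LYP-D3(BJ)/def2-SVP. The other levels are single points on those geometries. I need a convention for the energies: barriers are counted from the minimum at the reactant end of the path; unless something else is named they are given in electronic energy, in the gas phase, at B3LYP-D3(BJ)/def2-SVP.

My questions are these. How high is the barrier at the geometry's own level? What does each of the other levels give for it? What does the dispersion term do to it?

I take the barriers, one level after another, and the calculation finds that the barrier in electronic energy above the minimum at the reactant end of the path in the gas phase, always with the saddle point and the minima on both sides as optimised at B3LYP-D3(BJ)/def2-SVP, comes to 50.8 kcal/mol at B3LYP-D3(BJ)/def2-SVP, 50.7 kcal/mol at B3LYP/def2-SVP, 49.8 kcal/mol at M06-2X/def2-TZVP and 49.4 kcal/mol at ωB97M-V/def2-TZVP.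

Next the reaction energies, in the same order of levels. For the geometry's own level I note a reaction energy of 10.7 kcal/mol in electronic energy between the minima at the two ends of the path at B3LYP-D3(BJ)/def2-SVP in the gas phase. With the dispersion term left out comes a reaction energy of 10.9 kcal/mol in electronic energy between the minima at the two ends of the path at B3LYP/def2-SVP//B3LYP-D3(BJ)/def2-SVP in the gas phase. The third level yields a reaction energy of 8.7 kcal/mol in electronic energy between the minima at the two ends of the path at M06-2X/def2-TZVP//B3LYP-D3(BJ)/def2-SVP in the gas phase. The fourth has a reaction energy of 6.7 kcal/mol in electronic energy between the minima at the two ends of the path at ωB97M-V/def2-TZVP//B3LYP-D3(BJ)/def2-SVP in the gas phase.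

Now the shifts against the geometry's own level. On the dispersion term: at B3LYP-D3(BJ)/def2-SVP, in electronic energy, the D3(BJ) dispersion term moves the barrier, counted from the minimum at the reactant end of the path, by 0.1 kcal/mol, which counts as about the same. Then the fourth level: in electronic energy in the gas phase, the change from B3LYP-D3(BJ)/def2-SVP to ωB97M-V/def2-TZVP//B3LYP-D3(BJ)/def2-SVP lowers the barrier, counted from the minimum at the reactant end of the path, by 1.4 kcal/mol.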